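What can be said about the barrier of a hydrogen shift before anything is computed for the molecule itself? The starting point is the drawing. The reactant `C[C@H]1N[C@H]1[C@H:7]1C[NH:4]1` consists of two three-membered rings, joined by a single carbon-carbon bond; both rings hold one nitrogen, and one of them carries a methyl group. In the ring without the methyl group, C7 is the carbon that links to the other ring. It bears the hydrogen H7, and its direct neighbour within the ring is the nitrogen N4, which has one hydrogen of its own. The product `C[C@H]1N[C@H]1[C-:7]1C[NH2+:4]1` keeps both rings and the whole skeleton. The former H7 now sits on N4, so that nitrogen has two hydrogens and a formal positive charge, while C7 bears no hydrogen and carries a formal negative charge. Two bonds change: C7-H7 breaks, and N4-H7 forms. C7 and N4 are bonded to one another, so H7 moves between adjacent atoms, and the reacting atoms close a ring of three atoms at the transition state. What do reactions with the same two bond changes offer as a guide, and over which reactions are they counted?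

The class is defined by the bonds that form and break (N4-H7 forms, and C7-H7 breaks), by one reactant molecule and by the data set of Grambow, Pattanaik and Green, computed anew at B3LYP-D3(BJ)/def2-SVP; nothing else is shared by rule. The numbers of the class are counted over 52 of the reactions of this class from the data set of Grambow, Pattanaik and Green that we have computed anew, drawn by lot, each with a path of our own that joins its two ends.

Geometry comes before energy. How long is the new bond to nitrogen where the path reaches its top? Among the reactions counted there is a median N4-H7 length of 1.18 Å at the transition states of the class, beside a 10th-percentile N4-H7 length of 1.15 Å. Carried over to the present molecule, the class card's estimate of 1.18 Å for N4-H7 at the transition state, made without this reaction, came out 0.01 Å too short. For the bond to carbon, the class card's estimate of 1.39 Å for C7-H7 at the transition state, made without this reaction, came out exactly right. The optimised saddle point of this reaction has N4-H7 at 1.19 Å and C7-H7 at 1.39 Å at the transition state. As for its place along the path, the transition state is central.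

How high, then, is the climb? A convention is needed for what comes next: unless something else is named, an energy here is an electronic energy at ωB97M-V/def2-TZVP on geometries from B3LYP-D3(BJ)/def2-SVP in the gas phase, and a barrier is counted from the minimum at the reactant end of the path. The anchor taken from the counted reactions is a median barrier of the class of 69.9 kcal/mol in electronic energy above the minimum at the reactant end of the path. Toward the bottom of the distribution stands a 10th-percentile barrier of the class of 63.2 kcal/mol. The product as drawn carries two opposite formal charges on neighbouring atoms; what does such a shift cost from one end to the other? The counted reactions have a median reaction energy of the class of 50.1 kcal/mol in electronic energy. For the molecule at hand, the class card's estimate of 70.0 kcal/mol for the barrier in electronic energy above the minimum at the reactant end of the path at ωB97M-V/def2-TZVP//B3LYP-D3(BJ)/def2-SVP in the gas phase, made without this reaction, came out 2.0 kcal/mol too high. How reliable is a transfer of this sort? Tested on its own reactions, the card shows a mean absolute error of 6.9 kcal/mol for the card's own estimate of the barrier in electronic energy (the median of the other members), each member left out in turn, and for 13% of the members the left-out estimate lies within two kcal/mol of the calculated barrier. The calculation on this reaction itself yields a 68.0 kcal/mol barrier in electronic energy above the minimum at the reactant end of the path at ωB97M-V/def2-TZVP//B3LYP-D3(BJ)/def2-SVP in the gas phase. Between the two ends of its path lies a reaction energy of 51.8 kcal/mol in electronic energy between the minima at the two ends of the path at ωB97M-V/def2-TZVP//B3LYP-D3(BJ)/def2-SVP in the gas phase.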